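Look at the structure `C=[C:2]([C:6]#[C:1][NH2:4])[O:8]C` with me and read off what sits where. C2 is one end of a terminal alkene and carries two further groups: the methoxy oxygen O8 and the alkyne carbon C6. C6 is triply bonded to C1, and C1 bears the amino nitrogen N4. Now look at the product, `C=[C:2]=[C:6]([C-:1]=[NH2+:4])[O:8]C`. Where is the methoxy group? It stands on C6, the neighbour of the carbon it started on. So C2-O8 breaks and O8-C6 forms: the oxygen shifts from one carbon to the adjacent one. What happens to the carbon chain around it? C2-C6 rises to a double bond, so C2 becomes the middle carbon of an allene. The triple bond of the alkyne is gone in the drawing, and N4-C1 rises to a double bond, which leaves a formal positive charge on N4 and a formal negative charge on C1.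

What does the saddle point look like? O8, C2 and C6 form a three-membered ring of reacting atoms there, while the change at N4-C1 lies outside that ring.

Now you need an energy, and with it a convention: what follows is electronic energy at B3LYP-D3(BJ)/def2-SVP in the gas phase wherever nothing else is named, with each barrier counted from the minimum at the reactant end of the path. How high is the climb for moving the oxygen across? The optimised saddle point stands for a 75.3 kcal/mol barrier in electronic energy above the minimum at the reactant end of the path at B3LYP-D3(BJ)/def2-SVP in the gas phase. And where does the path end? The charge-separated allene comes with a reaction energy in electronic energy between the minima at the two ends of the path at B3LYP-D3(BJ)/def2-SVP in the gas phase that comes to 23.7 kcal/mol.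

What do single points on the same stationary points make of this step? Take them one by one. What is the result with the next name on our list? You get an 85.9 kcal/mol barrier in electronic energy above the minimum at the reactant end of the path at M06-2X/def2-TZVP//B3LYP-D3(BJ)/def2-SVP in the gas phase, and going from B3LYP-D3(BJ)/def2-SVP to M06-2X/def2-TZVP//B3LYP-D3(BJ)/def2-SVP, in electronic energy in the gas phase, raises the barrier, counted from the minimum at the reactant end of the path, by 10.6 kcal/mol. For the product side this level returns a reaction energy in electronic energy between the minima at the two ends of the path at M06-2X/def2-TZVP//B3LYP-D3(BJ)/def2-SVP in the gas phase that comes to 25.4 kcal/mol. Now the third name. Here the step carries an 80.3 kcal/mol barrier in electronic energy above the minimum at the reactant end of the path at ωB97M-V/def2-TZVP//B3LYP-D3(BJ)/def2-SVP in the gas phase, along with a reaction energy in electronic energy between the minima at the two ends of the path at ωB97M-V/def2-TZVP//B3LYP-D3(BJ)/def2-SVP in the gas phase that comes to 22.3 kcal/mol. How does that barrier stand against the geometry's own level? In the calculation, going from B3LYP-D3(BJ)/def2-SVP to ωB97M-V/def2-TZVP//B3LYP-D3(BJ)/def2-SVP, in electronic energy in the gas phase, raises the barrier, counted from the minimum at the reactant end of the path, by 5.0 kcal/mol.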